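The ethoxycarbonyl member is drawn as `[N-:2]=[N+:4]=[O:3].CCOC(=O)[C:9]1=[CH:8]CCCC1>>CCOC(=O)[C@@:9]12CCCC[C@@H:8]1[N:2]=[N:4][O:3]2`, and the propyl member as `[N-:2]=[N+:4]=[O:3].CCC[C:9]1=[CH:8]CCCC1>>CCC[C@:9]12CCCC[C@H:8]1[N:2]=[N:4][O:3]2`.

Each of the two reactions drawn here, read from left to right, is a 1,3-dipolar cycloaddition of nitrous oxide to an alkene.

In both reactions nitrous oxide is the three-atom chain N2, N4, O3, drawn with a negative formal charge on the terminal N2 and a positive one on the central N4. The alkene in both is a six-membered carbon ring with one double bond, C9-C8; C8 carries one hydrogen, and C9 carries a substituent. As drawn, two bonds form, O3-C9 and N2-C8, and no bond breaks. C9-C8 drops to a single bond, and O3-N4 drops to a single bond, while N2-N4 is drawn double on both sides. The one group that is changed is the substituent on C9: an ethoxycarbonyl group in the ethoxycarbonyl member, a propyl group in the propyl member. It sits directly on a reacting atom, C9, which gains the new bond to O3. The ethoxycarbonyl group is attached through its carbonyl carbon, the propyl group through the end carbon of its chain. Each product holds a new five-membered ring of C9, C8, N2, N4 and O3, which shares C9-C8 with the six-membered ring and carries no formal charges. In it C9 bears O3, C8, a ring carbon and the changed group, and C8 bears N2, a ring carbon and its hydrogen.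

Gaps of 1.0 kcal/mol or less are left uncalled; each structure is the one optimised in the gas phase, with the solvent model added by a single-point calculation; the kind of energy and the level stay the same throughout: electronic energy, at B3LYP-D3(BJ)/def2-SVP; the two barriers have the same kind of zero: the separated molecules. For the ethoxycarbonyl member the barrier in the gas phase is 25.3 kcal/mol, for the propyl member it is 23.2 kcal/mol, a gap of 2.1 kcal/mol with the propyl member as the lower. In a conductor-like polarizable continuum model of toluene the barrier is 25.7 kcal/mol for the ethoxycarbonyl member and 23.0 kcal/mol for the propyl member: the two lie 2.7 kcal/mol apart, and the propyl member has the lower barrier. Going from the gas phase to the conductor-like model of toluene, the barrier of the ethoxycarbonyl member moves by +0.4 kcal/mol, that of the propyl member by -0.2 kcal/mol; the gap between the two, counted as the propyl member's barrier less the ethoxycarbonyl member's, changes from -2.1 kcal/mol to -2.7 kcal/mol, by 0.6 kcal/mol. Over 214 counted pairs, made of 201 reactions of this class, the sizes of the moves have these medians: 0.2 kcal/mol for a barrier, 0.2 kcal/mol for a gap; for eight of ten gaps the move is 0.5 kcal/mol or less; where the gap is called in the gas phase, in 120 pairs, the order holds in the conductor-like model of toluene in 114, turns in none and is too close to call in 6; this pair is one of those counted. Where a further pair of the class comes in, the gap in the gas phase stands for the gap in the conductor-like model of toluene, give or take 0.5 kcal/mol in eight cases of ten; a barrier's own median move, 0.2 kcal/mol, does not exceed a gap's 0.2 kcal/mol; none of these numbers says how accurate the continuum model is. For this pair the gap's move is 0.6 kcal/mol: beyond the 0.5 kcal/mol that covers eight cases of ten; the propyl member has the lower barrier in the gas phase and in the conductor-like model of toluene alike: the order holds.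

How often such an estimate holds was counted on some computed cases of the class; for further cases it may hold less often.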